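Look first at what sits on the reacting atoms: `c1cccc(c1)CNC(=O)/[CH:3]=[CH:7]/c1ccc(O)c2oc(cc21)-c1ccc(c(c1)O)O.[cH:4]1[cH:2]o[cH:9][cH:5]1>>c1(cc(c(cc1)O)O)-c1oc2c(O)ccc([C@@H:7]3[C@H:3]([C@H:2]4O[C@@H:9]3[CH:5]=[CH:4]4)C(NCc3ccccc3)=O)c2c1`. In the substrate, C3 carries the amide carbonyl, with a benzyl group on the nitrogen. C7 carries the benzene ring of a benzofuran, which bears a hydroxy group and a dihydroxyphenyl ring. In the furan, C9 and C2 are the ring carbons next to oxygen, and C5 and C4 lie between them.

The drawing shows a Diels-Alder reaction.

C7-C9 and C3-C2 form, and in the product the furan oxygen bridges C9 and C2. C3-C7 turns into a single bond, as do C9-C5 and C4-C2, while C5-C4 becomes a double bond.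

The forecaster was shown the drawings, the changing bonds, the method and the questions, but no number. The forecaster reasoned that the furan would give up its ring stabilisation at the transition state. The forecaster judged the amide a weak acceptor. The forecaster expected the hydroxylated benzofuran to make the alkene less electrophilic. From these points the forecaster guessed its barrier.

For the geometry, the forecaster reasoned that the carbonyl group would make C7 the electrophilic end. Attack by C9 at C7 should place negative charge on C3, so C7-C9 should run ahead. The aryl group on C7 should oppose this preference. The forecaster expected a moderate gap between the two forming bonds, with C7-C9 the shorter.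

How high is the step?

The source of both energies and geometries is a neural network potential named OrbMol v2. The potential approximates ωB97M-V with def2-TZVPD. Geometries and energies both include a correction from a small network taught on related steps at the potential's target DFT level.

Now the transition state itself. The calculated structure has lengths of 2.07 Å for C7-C9 and 2.14 Å for C3-C2 in the transition structure. The forecast of 2.10 Å for C7-C9 turned out 0.03 Å too long. At the amide side of the alkene, the guess of 2.33 Å for C3-C2 proved 0.19 Å too long.

Charges and Wiberg bond orders are from GFN2-xTB. The new bonds carry a bond order of 0.38 for C7-C9 in the transition structure and a bond order of 0.35 for C3-C2. The alkene bond stands at a bond order of 1.39 for C3-C7. Inside the furan ring, the computation returns a bond order of 1.29 for C9-C5, a bond order of 1.56 for C5-C4 and a bond order of 1.30 for C4-C2.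

Numbers mean gas-phase electronic energy, measured from the complex of the two partners.

The climb comes out as a barrier of 28.0 kcal/mol. The blind forecast of 27.0 kcal/mol for the barrier turned out 1.0 kcal/mol too low. The start is one located arrangement of the partners, in one conformer, which need not be the lowest.

And the energy of the product side? For the oxygen-bridged adduct, the computation yields an energy change of -1.6 kcal/mol, from the first minimum to the last. The carbonyl group on the alkene lies away from the diene (exo), and the other approach is not told here.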